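`COC(=O)[CH2:3][C:1](C)(C)[Se@:5](C)=[O:9]`

Three bonds have to change, and each one is a claim to test: H3-O9 has to form, while H3-C3 and C1-Se5 have to break. The reaction as drawn is `COC(=O)[CH2:3][C:1](C)(C)[Se@:5](C)=[O:9]>>COC(=O)[CH:3]=[C:1](C)C.C[Se:5][OH:9]`. As drawn, from left to right, this step is a selenoxide syn elimination.

Start with what the drawing can vouch for. In `COC(=O)[CH2:3][C:1](C)(C)[Se@:5](C)=[O:9]`, C1 carries two methyl groups and is bonded to Se5 and to C3. C3 carries the ester group and two hydrogens, of which H3 is the one that moves. Se5 carries a methyl group and O9, and these two atoms are drawn with a double bond on the left and a single bond on the right. H3 sits on C3 and O9 sits on Se5, and C3 and Se5 are joined through C1. On the right, C3-C1 rises to a double bond in `COC(=O)[CH:3]=[C:1](C)C`. The other product, `C[Se:5][OH:9]`, holds Se5, O9 and H3 in a row, with the methyl group still on Se5.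

The drawing is silent on how high the path climbs, on where the transition state lies along it, and on whether the bonds move as one or in turn. Two terms need fixing before any number can mean anything. Unless something else is named, an energy here is an electronic energy at B3LYP-D3(BJ)/def2-SVP in the gas phase and a barrier is counted from the minimum at the reactant end of the path. Also, by bond order is meant the Wiberg bond order in the IAO basis, by charge the IAO charge.

How firmly does C3 hold H3, and how close does O9 stand to it, at the opening of the stretch? The point at 1% of the stretch of the path in which the bonds change has an electronic energy at B3LYP-D3(BJ)/def2-SVP in the gas phase of 2.4 kcal/mol above the minimum at the reactant end of the path, with 1.80 Å for H3-O9 (bond order 0.10), 1.13 Å for H3-C3 (0.81), 2.17 Å for C1-Se5 (0.73).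

Where does the transition state lie? The transition state is reached at 27% of the stretch of the path in which the bonds change. How high is it? The calculation finds a barrier that comes to 9.8 kcal/mol in electronic energy above the minimum at the reactant end of the path at B3LYP-D3(BJ)/def2-SVP in the gas phase. Beside it stands a barrier that comes to 15.4 kcal/mol in electronic energy above the minimum at the reactant end of the path at ωB97M-V/def2-TZVP//B3LYP-D3(BJ)/def2-SVP in the gas phase. In the calculation this transition state is s-cis: the non-reacting carbonyl group on C3 has its oxygen on the same side of its bond to C3 as the forming double bond C3-C1.

How far have the three bonds moved by that point? The three forming and breaking bonds have made 41% of their change in bond order at the transition state, on average: by that measure (under 40% early, over 60% late) it is central; where it lies on the way, in per cent of the stretch, is another measure. The path has a single stage.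

Do H3-C3 and H3-O9 change together, or one after the other? Along the path H3-C3 and H3-O9 change together. H3-C3 is half changed at 27% of the stretch of the path in which the bonds change, and H3-O9 is half changed at 28% of that stretch.

What about C1-Se5, the bond that ties the selenium to the carbon skeleton? H3-C3 is further along than C1-Se5 at the transition state, and H3-O9 is further along than C1-Se5 at the transition state. C1-Se5 is half changed at 39% of the stretch of the path in which the bonds change.

What is left of H3-C3 and C1-Se5 further on, and has O9 taken hold of H3? The point at 74% of the stretch of the path in which the bonds change has an electronic energy at B3LYP-D3(BJ)/def2-SVP in the gas phase of 3.8 kcal/mol below the minimum at the reactant end of the path, with 0.99 Å for H3-O9 (bond order 0.80), 1.94 Å for H3-C3 (0.07), 2.73 Å for C1-Se5 (0.15). The path goes on beyond the point at 74% of that stretch: the energy there is still 8.0 kcal/mol above the minimum at the product end of the path. The calculation gives a reaction energy of -11.8 kcal/mol in electronic energy between the minima at the two ends of the path at B3LYP-D3(BJ)/def2-SVP in the gas phase.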